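`CC(C)(C)[C@H]1[C@H]([N+](=O)[O-])[C@H:9]2[N:1]=[N:7][C@@H:6]1[CH:3]=[N:2]2`

Two bonds matter here, C6-N7 and N1-C9, in this reaction: `CC(C)(C)[C@H]1[C@H]([N+](=O)[O-])[C@H:9]2[N:1]=[N:7][C@@H:6]1[CH:3]=[N:2]2>>CC(C)(C)[C@H]1[C@H]([N+](=O)[O-])[CH:9]=[N:2][CH:3]=[CH:6]1.[N:7]#[N:1]`. The step drawn here, read from left to right, is a retro-Diels-Alder loss of dinitrogen from the bridged adduct of an azine and an alkene or allene. Both of those bonds break, and no pair of atoms that stood apart in the reactant gets a new bond between them. The reactant is a single molecule, a bicycle with C9 and C6 as its bridgeheads. Three bridges of two atoms each join these carbons: N1 and N7, double-bonded to each other; C3 and N2, also double-bonded, with C3 on C6 and N2 on C9; and two saturated carbons. Any two of the bridges make a six-membered ring. Each bridgehead carries one hydrogen. The saturated carbon bonded to C9 bears a nitro group, and the saturated carbon bonded to C6 bears a tert-butyl group. The product side has two molecules. One is dinitrogen, made of N1 and N7, and the drawn double bond N7-N1 is a triple bond there. The other is a six-membered ring of C9, N2, C3, C6 and the two saturated carbons, with N2 as its only nitrogen. In that ring C6-C3 rises to a double bond, C9-N2 rises to a double bond, and N2-C3 drops to a single bond. The chain from C9 through N2 and C3 to C6 runs double, single, double. The geometries, the harmonic frequencies and the energies all come from one level, B3LYP-D3(BJ)/def2-SVP in the gas phase; throughout this class one molecule becomes two; both reaction energies are taken between the separate, relaxed molecules of the two sides, the reactant side's energy being taken off the product side's. In electronic energy the reaction energy is -30.6 kcal/mol, with zero-point energy -34.8 kcal/mol: this step's correction comes to -4.2 kcal/mol. The correction is a change in zero-point energy, the energy that every vibration keeps even at absolute zero: where one molecule splits, some of its vibrations turn into translation and rotation of the two parts, which takes from the product side's zero-point energy. Over all 8,144 computed steps in which one molecule becomes two, whatever their class, none larger than 24 non-hydrogen atoms, the median correction is -3.8 kcal/mol, four in five from -5.0 kcal/mol to -2.4 kcal/mol; so a step of no known class is estimated by its electronic reaction energy less 3.8 kcal/mol, with 1.4 kcal/mol as the margin. Counting this class alone, 538 steps give a median correction of -4.1 kcal/mol, four in five between -4.4 kcal/mol and -3.8 kcal/mol; this step lies inside that range. For a further step of the class: take 4.1 kcal/mol off its electronic reaction energy to obtain the one with zero-point energy; margin 0.3 kcal/mol, as far as that range reaches from the median; both margins are on the correction between the two kinds of energy, neither on the level's own error. This step by the coarser rule: -34.4 kcal/mol, against -34.8 kcal/mol from the calculation, a gap of 0.4 kcal/mol, inside that rule's margin of 1.4 kcal/mol. Worked with the class's median, -30.6 kcal/mol less 4.1 kcal/mol comes to -34.7 kcal/mol, 0.1 kcal/mol from the computed -34.8 kcal/mol, inside the class's margin of 0.3 kcal/mol; of the two the class's rule lands nearer.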